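The reactant `[H]/N=[C:4](/[CH3:1])[CH2:5][N:6]=O` is a short chain built around the imine carbon C4. C4 carries the methyl carbon C1 on one side and the methylene carbon C5 on the other, and it is doubly bonded to an imine nitrogen that bears a hydrogen. C5 in turn is bonded to the nitroso nitrogen N6, which is doubly bonded to oxygen. The products are `[CH2:5]=[C:4]=N` and `[CH3:1][N:6]=O`. The methyl group therefore changes its partner. C1-C4 breaks. C1-N6 forms. C5-N6 breaks. In the drawn structures C5-C4 rises to a double bond, which gives the cumulated chain of the nitrogen-containing fragment. The reacting atoms C1, C4, C5 and N6 form a ring of four atoms at the transition state.

From these structures alone, the forecaster reasoned that an alkyl group migrating through such a four-centre arrangement would be only weakly bonded to both of its partners on the way. It expected poor overlap across the ring and thus a costly passage, which it thought would be eased somewhat by the closed-shell products and by the lone pair on N6. The forecaster argued that C1-C4 should lengthen before N6 could capture the methyl group, since the lone pair could only engage a methyl that was already loosened. The forecaster thought that everything would pass over a single saddle without an intermediate-like plateau. Because bond formation and the second cleavage were expected after the initial stretching, the saddle should lie past the midpoint of the path.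

Two conventions are needed to follow the path. For the energies, unless something else is named, an energy here is an electronic energy at B3LYP-D3(BJ)/def2-SVP in the gas phase, and a barrier is counted from the minimum at the reactant end of the path. For the bonding, charges are IAO charges and bond orders are Wiberg bond orders in the IAO basis.

What to look at near the reactant end is the methyl carbon, its bond to C4 and its distance from N6: 1% into the stretch of the path in which the bonds change, the electronic energy at B3LYP-D3(BJ)/def2-SVP in the gas phase stands at 27.9 kcal/mol above the minimum at the reactant end of the path; C1-N6 is 2.32 Å long (bond order 0.04), C1-C4 is 1.68 Å long (0.94), C5-N6 is 1.56 Å long (0.93).

The next question is the height of the saddle point. The calculation places there a barrier of 76.2 kcal/mol in electronic energy above the minimum at the reactant end of the path at B3LYP-D3(BJ)/def2-SVP in the gas phase. With the second functional on the same geometry the result is a barrier of 85.2 kcal/mol in electronic energy above the minimum at the reactant end of the path at ωB97M-V/def2-TZVP//B3LYP-D3(BJ)/def2-SVP in the gas phase. On this height, the blind forecast of 62.0 kcal/mol for the barrier in electronic energy above the minimum at the reactant end of the path at B3LYP-D3(BJ)/def2-SVP in the gas phase was 14.2 kcal/mol too low.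

Where on the path does this saddle lie? The transition state comes at 41% of the stretch of the path in which the bonds change. As to its position, the blind forecast that the transition state would be late does not hold: judged by how far the bond changes have come, the transition state is central.

How are the two breaking bonds arranged in time? In the calculation, along the path C1-C4 changes before C5-N6. For the methyl carbon and its two partners, the blind forecast that C1-C4 would change before C1-N6 along the path stays open: the calculation does not settle it.

The forecast that the path would run in one stage holds: the path has a single stage.

At the product end, the thing to inspect is the remaining contact between C5 and N6, beside the methyl carbon at its new partner: 98% into the stretch of the path in which the bonds change, the electronic energy at B3LYP-D3(BJ)/def2-SVP in the gas phase stands at 36.1 kcal/mol above the minimum at the reactant end of the path; C1-N6 is 1.50 Å long (bond order 0.99), C1-C4 is 2.84 Å long (0.00), C5-N6 is 2.29 Å long (0.12).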